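A: The forecaster looked at `c1ccc(cn1)[C@H]1[C:1](=[C:7](N/C(=N/[H])N1)c1ccc(Cl)cc1)[CH2:5].c1ccccc1S([CH:9]=[CH2:2])(=O)=O>>S(c1ccccc1)(=O)(=O)[CH:9][CH2:2][CH2:5][C:1]1[C@@H](N/C(=N\[H])N[C:7]=1c1ccc(Cl)cc1)c1cnccc1` and reasoned that the radical at C5 should be strongly stabilised.

B: What kind of step are we talking about, as drawn?

A: The change drawn is an attack of a carbon radical on an alkene that bears an acceptor group.

B: Stabilised by what?

A: It reasoned that spin should spread from C5 through the C7-C1 double bond onto C7 and into the chlorophenyl ring. The adjacent ring nitrogen lone pair should help further.

B: And what does the radical give up when it attacks C2?

A: The forecaster expected all that delocalisation to be lost. It concluded that the step would be only moderately exothermic. That should push the barrier up.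

B: Does anything pull the other way?

A: The forecaster thought the enamine-like nitrogen would make the radical nucleophilic, and it expected the sulfonyl group to make the alkene electron-poor. Polar charge transfer should then stabilise the transition state. Attack at the unsubstituted terminal carbon should also come easily. The sulfonyl group was expected to stabilise the new radical at C9 only modestly.

B: How would it get from there to a free energy?

A: The forecaster assumed an electronic climb from the bound partners, whose contacts would be partly lost at the transition state. It expected a small entropy penalty because the barrier would be counted from those bound partners.

B: And the forming bond?

A: The forecaster judged that a stabilised radical and a limited driving force would make C5-C2 slightly tighter than in a very early addition.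

B: Now the calculation.

A: Behind energies and geometries stands OrbMol v2, a neural network potential. Values are gas-phase free energy (Grimme's treatment of low modes, 298 K, 1 atm), measured from the partners' complex.

B: How high is the step?

A: This step has a 16.0 kcal/mol barrier. The blind guess of 14.0 kcal/mol for the barrier was 2.0 kcal/mol too low. Just one starting conformer and arrangement of the partners was followed.

B: What about the energy of the whole step?

A: It comes with a -4.6 kcal/mol reaction energy from one end of the path to the other.

B: Then the geometry. What about the carbon frame around the new bond?

A: The optimised structures have a C2-C9 distance of 1.32 Å at the path's reactant end, C1-C5 measuring 1.36 Å at the path's start and C7-C1 measuring 1.41 Å in the path's first minimum. Next come C2-C9 measuring 1.37 Å in the transition structure, C1-C5 measuring 1.42 Å at the saddle point and C7-C1 measuring 1.37 Å at the saddle. Then the computation shows a C2-C9 separation of 1.49 Å at the product end of the path, C1-C5 measuring 1.50 Å at the path's end and C7-C1 measuring 1.34 Å at the path's end.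

B: And C5-C2 itself?

A: The new bond shows C5-C2 of length 1.55 Å at the end of the path, beside C5-C2 at 2.13 Å at the saddle. The guess of 2.25 Å for C5-C2 ended up 0.12 Å too long. The potential stands in for ωB97M-V in def2-TZVPD.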